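How high is the barrier of `c1csc(/[CH:1]=[CH:4]/[CH:6]=[CH2:2])c1.FC(F)[CH:5]=[O:7]>>FC(F)[C@@H:5]1[C@H:1](c2cccs2)[CH:4]=[CH:6][CH2:2][O:7]1`, and how much does that number depend on the level of theory?

Start with the bonds. C1-C5 forms and C2-O7 forms, so the two ends of the diene take up the carbon and the oxygen of the aldehyde. No bond breaks outright. C1-C4, C6-C2 and C5-O7 each drop to a single bond, and C4-C6 rises to a double bond. The product carries a six-membered ring of C5, C1, C4, C6, C2 and O7, with the difluoromethyl group on C5 and the thiophene ring on C1.

As drawn, from left to right, this step is a hetero-Diels-Alder reaction of a diene with a heterodienophile.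

The geometries come from B3LYP-D3(BJ)/def2-SVP in gas phase: the saddle point and the minima on both sides were optimised there, and every other level is a single point on those structures. At the saddle point the reacting atoms form a ring of six atoms, and the transition state is endo.

Two questions are open. How high does that saddle point stand above the separated molecules? And how far does the number differ from one level to another on these structures?

What follows is electronic energy at B3LYP-D3(BJ)/def2-SVP in the gas phase, with each barrier counted from the separated molecules, wherever nothing else is named. The step has a 16.4 kcal/mol barrier above the separated molecules, in electronic energy at B3LYP-D3(BJ)/def2-SVP in the gas phase. Now the other levels, one functional after another. The first single point gives a 25.7 kcal/mol barrier above the separated molecules, in electronic energy at B3LYP/6-31G(d)//B3LYP-D3(BJ)/def2-SVP in the gas phase. The next one, on the same basis set, gives a 16.1 kcal/mol barrier above the separated molecules, in electronic energy at B3LYP-D3(BJ)/6-31G(d)//B3LYP-D3(BJ)/def2-SVP in the gas phase. Turning to another functional, the third single point gives a 20.4 kcal/mol barrier above the separated molecules, in electronic energy at M06-2X/6-311+G(d,p)//B3LYP-D3(BJ)/def2-SVP in the gas phase. The fourth gives a 19.7 kcal/mol barrier above the separated molecules, in electronic energy at ωB97X-D/def2-SVP//B3LYP-D3(BJ)/def2-SVP in the gas phase.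

What about the two ends of the step, product against reactants? The geometry's own level yields a reaction energy that comes to -28.4 kcal/mol between the separate, relaxed molecules of the two sides, in electronic energy at B3LYP-D3(BJ)/def2-SVP in the gas phase. The first single point yields a reaction energy that comes to -18.8 kcal/mol between the separate, relaxed molecules of the two sides, in electronic energy at B3LYP/6-31G(d)//B3LYP-D3(BJ)/def2-SVP in the gas phase. The second yields a reaction energy that comes to -28.1 kcal/mol between the separate, relaxed molecules of the two sides, in electronic energy at B3LYP-D3(BJ)/6-31G(d)//B3LYP-D3(BJ)/def2-SVP in the gas phase. The third yields a reaction energy that comes to -32.2 kcal/mol between the separate, relaxed molecules of the two sides, in electronic energy at M06-2X/6-311+G(d,p)//B3LYP-D3(BJ)/def2-SVP in the gas phase. The fourth yields a reaction energy that comes to -35.4 kcal/mol between the separate, relaxed molecules of the two sides, in electronic energy at ωB97X-D/def2-SVP//B3LYP-D3(BJ)/def2-SVP in the gas phase.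

How far does each barrier lie from the value at the geometry's own level? In electronic energy in the gas phase, the change from B3LYP-D3(BJ)/def2-SVP to B3LYP/6-31G(d)//B3LYP-D3(BJ)/def2-SVP raises the barrier, counted from the separated molecules, by 9.3 kcal/mol. Next, in electronic energy in the gas phase, the change from B3LYP-D3(BJ)/def2-SVP to B3LYP-D3(BJ)/6-31G(d)//B3LYP-D3(BJ)/def2-SVP moves the barrier, counted from the separated molecules, by 0.3 kcal/mol: the two values count as about the same. For the third single point, in electronic energy in the gas phase, the change from B3LYP-D3(BJ)/def2-SVP to M06-2X/6-311+G(d,p)//B3LYP-D3(BJ)/def2-SVP raises the barrier, counted from the separated molecules, by 4.0 kcal/mol. Finally, in electronic energy in the gas phase, the change from B3LYP-D3(BJ)/def2-SVP to ωB97X-D/def2-SVP//B3LYP-D3(BJ)/def2-SVP raises the barrier, counted from the separated molecules, by 3.3 kcal/mol.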